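Student: How close can someone come to the barrier of this step from the structures alone?

Tutor: The forecaster could see the structures and the bonds that change, and it could see no number from the calculation. The drawing it had was this: `C1CCCC(NC([C@@H](N2CCN(C)CC2)/[CH:6]=[C:9](\c2c3c(ccc2)CCCC3)[O:7][CH2:5][CH:3]=[CH2:4])=O)C1>>[C@@H](C(NC1CCCCC1)=O)([C@H:6]([C:9](c1cccc2c1CCCC2)=[O:7])[CH2:4][CH:3]=[CH2:5])N1CCN(CC1)C`. The drawing shows the Claisen rearrangement of an allyl enol ether.

Let us read the drawing slowly. In the reactant, O7 bears the allyl chain through C5, and C3 and C4 are the other two carbons of that chain. C9 carries O7 and the fused aryl ring, and it is double-bonded to C6. C6 bears the carbon that holds the methylpiperazine ring and the cyclohexyl amide. In the product, C4-C6 is the new bond and C5-O7 is lost. There O7-C9 becomes a double bond, C9-C6 falls to a single bond, C3-C5 becomes a double bond and C4-C3 falls to a single bond.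

The forecaster reasoned that the aryl ring on C9 should stabilise the developing carbonyl carbon. It reasoned that the fused ring should twist that aryl ring and limit its conjugation. It judged that the substituent on C6 should make that carbon more nucleophilic (probably a mistake, since a saturated carbon bearing an amine and an amide is, if anything, inductively withdrawing) and should also obstruct the forming bond. The forecaster concluded that the barrier should sit somewhat below that of the unsubstituted parent. The forecaster expected C5-O7 to stretch slightly beyond its length in the parent, since aryl substitution and what it took for donor substitution should favour a looser transition state. The forecaster expected C4-C6 to stay long, since the substituent on C6 should keep that bond from tightening.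

Now to the calculation. Both geometries and energies were obtained with OrbMol v2, which is a neural network potential. The zero is the minimum at the start of the path, in gas-phase electronic energy.

Take the energies next. The step carries a -14.9 kcal/mol reaction energy between the minima at either end. For the climb itself the computation shows a barrier that comes to 30.5 kcal/mol. The blind forecast of 27.0 kcal/mol for the barrier turned out 3.5 kcal/mol too low. A single initial conformer stands behind the barrier.

What about the bonds? Bond orders are Wiberg values, from GFN2-xTB. In the enol part of the molecule, the saddle point carries a bond order of 1.40 for C9-C6 at the transition state and a bond order of 1.40 for O7-C9. On the allyl side, the same structure has a bond order of 1.42 for C3-C5 and a bond order of 1.51 for C4-C3.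

Now the carbon-oxygen bond that breaks. The saddle point shows a bond order of 0.40 for C5-O7. The geometries give C5-O7 at 1.43 Å at the path's start and C5-O7 measuring 1.94 Å at the transition state. The forecast of 2.00 Å for C5-O7 lay 0.06 Å too long.

That leaves the new carbon-carbon bond. The product has C4-C6 of length 1.55 Å at the product end of the path. The saddle point has a bond order of 0.35 for C4-C6 in the transition state and C4-C6 measuring 2.24 Å at the transition state. The guess of 2.30 Å for C4-C6 ended up 0.06 Å too long. The potential imitates ωB97M-V/def2-TZVPD. To agree with DFT on steps of this kind, the energy of the saddle point was lowered by three tenths of a kcal/mol.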